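`[F:9][C:3][F:1].CC(C)(c1cccc(F)c1)[C:8]#[CH:4]>>CC(C)(c1cccc(F)c1)[C:8]1=[CH:4][C:3]1([F:9])[F:1]`

`F[C:3][F:9].COC(=O)OC(C)(C)[C:8]#[CH:4]>>COC(=O)OC(C)(C)[C:8]1=[CH:4][C:3]1(F)[F:9]`

Read from left to right, both reactions drawn here are of one class: each is an addition of a singlet carbene to an alkyne (a cyclopropene forms).

The single change between the two structures is one group on the alkyne: the 3-fluorophenyl member carries a 3-fluorophenyl ring at the position where the methoxycarbonyloxy member carries a methoxycarbonyloxy group. The carbene partner in both members is difluorocarbene, in which the carbon C3 is bonded to two fluorine atoms. The alkyne in both members is terminal, with C4 as its end carbon, bearing hydrogen, C8 as its inner carbon, and C4-C8 drawn as a triple bond. C8 is bonded to a carbon that bears two methyl groups and the changed group. The changed group therefore sits next to a reacting atom, on a carbon that itself gains no bond. In the 3-fluorophenyl member, that carbon is bonded to a carbon of the benzene ring, and the fluorine stands meta to this link. In the methoxycarbonyloxy member, it is bonded to an oxygen atom, which leads on to a carbonyl carbon bearing a methoxy group. Two bonds form in both reactions, C3-C4 and C3-C8, and no bond is drawn as breaking. C4-C8 is drawn as a double bond in the products. Each product is a cyclopropene, a three-membered ring with one double bond and two fluorine atoms on its remaining ring carbon.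

The numbers compared are barriers at B3LYP-D3(BJ)/def2-SVP in the gas phase; each structure is optimised at B3LYP-D3(BJ)/def2-SVP, and the harmonic frequencies are computed on it at the same level; the zero of both barriers is the separated molecules; gaps of 1.0 kcal/mol or less are left uncalled; for the free energies every molecule counts as an ideal gas at 1 atm and 298.15 K; from two separated molecules a barrier in free energy also counts the free motion that is lost when the two move as one at the saddle point, which the electronic energy leaves out. The barriers in electronic energy are 5.7 kcal/mol for the 3-fluorophenyl member and 3.6 kcal/mol for the methoxycarbonyloxy member, a gap of 2.1 kcal/mol with the methoxycarbonyloxy member as the lower. For the 3-fluorophenyl member the barrier in free energy is 17.5 kcal/mol, for the methoxycarbonyloxy member it is 15.6 kcal/mol: the two lie 1.9 kcal/mol apart, and the methoxycarbonyloxy member has the lower barrier. From electronic energy to free energy the 3-fluorophenyl member's barrier moves by +11.8 kcal/mol and the methoxycarbonyloxy member's by +12.0 kcal/mol; the gap, the methoxycarbonyloxy member's barrier less the 3-fluorophenyl member's, goes from -2.1 kcal/mol to -1.9 kcal/mol: a move of 0.2 kcal/mol. For the 79 pairs counted in this class, which 36 reactions make up, a barrier's move has a median size of 11.8 kcal/mol, a gap's move one of 0.2 kcal/mol, and eight of ten gaps move by no more than 0.5 kcal/mol; counted over the 33 pairs whose gap is called in electronic energy: the same order in free energy in 30, the other order in none, too close to call in 3; this pair is among those counted. Where a further pair of the class comes in, what the gap is in electronic energy serves as the estimate in free energy, and eight of ten stay within 0.5 kcal/mol of that; a single barrier is another matter: its median move, 11.8 kcal/mol, is at least twice the gap's, 0.2 kcal/mol; how true the harmonic treatment is lies outside these numbers. This pair's gap moves by 0.2 kcal/mol, within the allowance of 0.5 kcal/mol; and the order stands: the lower barrier is the methoxycarbonyloxy member's in electronic energy and in free energy.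

How often such an estimate holds was counted on some computed cases of the class; for further cases it may hold less often.

On the same geometries the more reliable ωB97M-V/def2-TZVP gives electronic barriers of 12.3 kcal/mol for the 3-fluorophenyl member and 11.3 kcal/mol for the methoxycarbonyloxy member. By those values the two barriers are too close to rank. In free energy, by the same corrections as above, they become 24.1 kcal/mol for the 3-fluorophenyl member and 23.3 kcal/mol for the methoxycarbonyloxy member, so there the two barriers are too close to rank.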